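`CC(=O)[N-:8][N+:4](C)=[CH2:7].C[C:3](C)=[CH2:2]`

C7-C2 and N8-C3 are the bonds to be made in `CC(=O)[N-:8][N+:4](C)=[CH2:7].C[C:3](C)=[CH2:2]>>CC(=O)[N:8]1[N:4](C)[CH2:7][CH2:2][C:3]1(C)C`. The step drawn here, read from left to right, is a 1,3-dipolar cycloaddition of an azomethine imine to an alkene.

What does the azomethine imine `[CH2:7]=[N+:4](C)[N-:8]C(C)=O` bring to the reaction? It brings a chain of three atoms: C7, N4 and N8. C7 is a methylene end, joined to N4 by a double bond. N4 carries the formal positive charge and a methyl group. N8 carries the formal negative charge and an acetyl group, and the carbonyl carbon of that group is bonded directly to N8. A single bond joins N4 and N8.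

What does the alkene `[CH2:2]=[C:3](C)C` bring? It brings two reacting atoms, C2 and C3, joined by a double bond. C2 is a methylene end with two hydrogens. C3 bears two methyl groups and has no hydrogen. Neither carbon carries a formal charge.

Which end meets which? C7 bonds to C2, so the new carbon-carbon bond joins the two methylene ends. N8 bonds to C3, so the nitrogen with the acetyl group meets the alkene carbon with the two methyl groups.

What becomes of the bonds already present? C7-N4 drops to a single bond. C2-C3 drops to a single bond. No bond marked for change breaks outright, and each of these two atom pairs stays joined.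

What is new in the product `CC(=O)[N:8]1[N:4](C)[CH2:7][CH2:2][C:3]1(C)C`? It has a five-membered ring of N8, N4, C7, C2 and C3, and it carries no formal charges. N8 now bears the acetyl group, N4 and C3, while C3 holds its two methyl groups beside N8 and C2.

Geometries from B3LYP-D3(BJ)/def2-SVP; on them electronic energies in the gas phase, barriers from the separated molecules. This step's barrier is 7.1 kcal/mol at B3LYP-D3(BJ)/def2-SVP and 11.3 kcal/mol at B3LYP-D3(BJ)/def2-TZVP: it moves by +4.2 kcal/mol. In its class, 95 steps computed alike, the same change comes to +4.2 kcal/mol in the median and to between +3.5 kcal/mol and +5.0 kcal/mol in eight of ten: this step lies inside that span. What to allow for on a next step of this class computed alike: 0.8 kcal/mol around the barrier at B3LYP-D3(BJ)/def2-SVP with the class's median added, as in eight of ten or more of these steps. Tried on this step: 11.3 kcal/mol expected, 11.3 kcal/mol found at B3LYP-D3(BJ)/def2-TZVP: off by 0.0 kcal/mol, inside the allowance.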